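Read from the drawn structures, the two reactants carry their substituents directly on the reacting atoms. In `FC(F)(F)[C:5]#[N+:3][O-:4]` the carbon C5 bears the trifluoromethyl group and is triply bonded to N3, which holds a formal positive charge and is bonded to O4, the atom with the formal negative charge. In `CO/[CH:9]=[CH:8]/[N+](=O)[O-]` the methoxy group stands on C9 and the nitro group on C8, on opposite sides of the double bond between these two carbons. The product `CO[C@H:9]1[C:5](C(F)(F)F)=[N:3][O:4][C@@H:8]1[N+](=O)[O-]` is a five-membered ring in which the carbon with the methoxy group is joined to the carbon with the trifluoromethyl group, and the carbon with the nitro group is joined to the ring oxygen.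

Two new bonds are therefore required: C5-C9 forms and O4-C8 forms. C5-N3 drops to a double bond, and C9-C8 drops to a single bond. At the saddle point the reacting atoms form a ring of five atoms. Its geometry, and those of the minima on both sides, were optimised at B3LYP-D3(BJ)/def2-SVP in the gas phase; every other level discussed below is a single point on those structures.

Two questions remain open. How high is the barrier at the geometry's own level, and by how much does the number differ when the dispersion term or the basis set is exchanged? As a convention for what comes next, energies are given in electronic energy at B3LYP-D3(BJ)/def2-SVP in the gas phase, unless something else is named, and a barrier is counted from the separated molecules. The optimised saddle point corresponds to a barrier of 12.0 kcal/mol in electronic energy above the separated molecules at B3LYP-D3(BJ)/def2-SVP in the gas phase, and the ring closure comes with a -37.6 kcal/mol reaction energy in electronic energy between the separate, relaxed molecules of the two sides at B3LYP-D3(BJ)/def2-SVP in the gas phase.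

Keeping the basis set and leaving out the dispersion term, one obtains a barrier of 19.3 kcal/mol in electronic energy above the separated molecules at B3LYP/def2-SVP//B3LYP-D3(BJ)/def2-SVP in the gas phase. On the size of that term, at B3LYP-D3(BJ)/def2-SVP, in electronic energy, the D3(BJ) dispersion term lowers the barrier, counted from the separated molecules, by 7.3 kcal/mol. With the dispersion term kept and the other basis set in place, the single points yield a barrier of 10.5 kcal/mol in electronic energy above the separated molecules at B3LYP-D3(BJ)/6-31G(d)//B3LYP-D3(BJ)/def2-SVP in the gas phase; here going from B3LYP-D3(BJ)/def2-SVP to B3LYP-D3(BJ)/6-31G(d)//B3LYP-D3(BJ)/def2-SVP, in electronic energy in the gas phase, lowers the barrier, counted from the separated molecules, by 1.5 kcal/mol. The reaction energy there is a -41.6 kcal/mol reaction energy in electronic energy between the separate, relaxed molecules of the two sides at B3LYP-D3(BJ)/6-31G(d)//B3LYP-D3(BJ)/def2-SVP in the gas phase. The remaining level differs from the geometry's own in both respects, and the calculation gives a barrier of 17.8 kcal/mol in electronic energy above the separated molecules at B3LYP/6-31G(d)//B3LYP-D3(BJ)/def2-SVP in the gas phase. For this last pair, going from B3LYP-D3(BJ)/def2-SVP to B3LYP/6-31G(d)//B3LYP-D3(BJ)/def2-SVP, in electronic energy in the gas phase, raises the barrier, counted from the separated molecules, by 5.8 kcal/mol.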